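Begin with the ring of five reacting atoms at the saddle point, and keep the reaction as drawn in front of you: `C/[N:7]=[N+:5](\C)[N-:6]C1CC1.FC(F)(F)[C:3]#[CH:9]>>C[N:7]1[N:5](C)[N:6](C2CC2)[C:3](C(F)(F)F)=[CH:9]1`. Which atoms make up that ring? N5, N6 and N7 come from the chain of three nitrogens in `C/N=[N+](\C)[N-]C1CC1`, and C3 and C9 come from the triple bond of `C#CC(F)(F)F`.

Read the chain atom by atom. N7 carries a methyl group and stands in a double bond to N5. N5 carries the second methyl group and a formal positive charge. N6 is joined to N5 by a single bond, bears the cyclopropyl group and has a formal negative charge. You are looking at a neutral molecule with two opposite formal charges on neighbouring atoms.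

Now the second molecule. C3 bears the trifluoromethyl group, C9 bears one hydrogen, and a triple bond joins the two carbons.

Where can the new bonds go? The chain has two end atoms, N6 and N7, and the triple bond offers two carbons, so two bonds can close a ring. The product tells you which pairing this step takes: N7-C9 forms and N6-C3 forms. The trifluoromethyl group therefore stands on the ring carbon next to N6, and the hydrogen stands on the ring carbon next to N7.

What else changes as drawn? N7-N5 drops to a single bond, and C9-C3 drops from a triple to a double bond. Walk around the product ring and you count five atoms: N7, N5, N6, C3, C9. Each nitrogen there has three single bonds and no formal charge, and the one double bond of the ring lies between the two carbons. The cyclopropyl group, the trifluoromethyl group and the two methyl groups keep their own bonds as drawn.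

How high is the barrier on the way to this product?

Each number in a solvent rests on single points at the gas-phase geometries, in electronic energy at B3LYP-D3(BJ)/def2-SVP, and is set against the gas phase; the barrier is counted from the complex of the two partners; up to 0.5 kcal/mol counts as about the same. The calculation finds a barrier of 8.9 kcal/mol in the gas phase. In acetonitrile the conductor-like model lowers the barrier by 1.4 kcal/mol and SMD lowers it by 2.0 kcal/mol. In toluene the conductor-like model lowers the barrier by 0.7 kcal/mol and SMD lowers it by 1.1 kcal/mol. Of the two solvents in the conductor-like model, acetonitrile gives the lower barrier, by 0.7 kcal/mol. The charges are IAO charges. The labelled atoms are N5, N6 and N7 of the nitrogen chain and C3 and C9 of the triple bond, and at them N7-C9 and N6-C3 form, N7-N5 drops to a single bond and C9-C3 drops to a double bond. At the transition state the labelled atoms bear 0.19 e less charge, signs aside, than at the reactant end of the path. In every 100 steps computed alike whose labelled atoms bear over 0.10 e less charge, signs aside, at the transition state, acetonitrile in the conductor-like model lowers the barrier in 31, raises it in 34 and leaves it about the same in 35: this step belongs to the 31 with the lower barrier; in SMD acetonitrile lowers this step's barrier.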